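On seeing `n1[c:9]([Cl:2])n(c2c1cccc2)CCOc1ccc2c(oc(-c3cc(OC)c(c(c3)OC)OC)cc2=O)c1.C[S-:1]>>c1c(c(c(cc1-c1cc(=O)c2ccc(OCCn3c4c(n[c:9]3[S:1]C)cccc4)cc2o1)OC)OC)OC.[Cl-:2]`, the forecaster thought that C9 should be the most electrophilic site in its ring. What happens here is an attack of an anion on a halogen-bearing aromatic carbon. In the drawn step C9-S1 forms and C9-Cl2 breaks, and chloride stands among the products. The substrate ties a chlorinated benzimidazole through a two-carbon chain and an oxygen to a chromone that carries a trimethoxyphenyl group.

The forecaster reasoned that the imine-type nitrogen beside C9 could take up negative charge. The other nitrogen would donate its lone pair into C9, and the five-membered ring should be fairly electron-rich, so activation would be limited. The forecaster thought that the remote chromone and trimethoxyphenyl groups would have little direct electronic effect.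

Sulfur should bind carbon more strongly than chloride, and the thiolate should be the stronger base in the gas phase. The forecaster concluded that the step should be clearly exothermic, and that this would favour a somewhat early transition state. At that transition state C9-S1 was expected to stay a little longer than a normal bond. The forecaster expected C9-Cl2 to be stretched beyond its length in the reactant.

For the barrier, the forecaster reasoned that the anion would have to give up part of the stabilization from its contacts with the substrate's polarized hydrogens, and that the azole ring would be disrupted. The soft, charge-diffuse thiolate should be only moderately reactive. Against this, a bare anion in the gas phase should have strong intrinsic reactivity. The forecaster judged that these opposed effects would fix the height of the barrier.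

The origin of both geometries and energies is OrbMol v2 (a neural network potential). Barriers count from the complex of the two partners, as gas-phase electronic energy.

For the energy balance of the whole step, the calculation arrives at a reaction energy that comes to -32.7 kcal/mol from start to end of the path, the products staying together as one complex. The step itself has a 13.6 kcal/mol barrier. The blind guess of 15.0 kcal/mol for the barrier lay 1.4 kcal/mol too high. A single arrangement and conformer of the partners was followed, and a lower one may exist.

GFN2-xTB supplied both the charges and the Wiberg bond orders. The saddle point carries a C9-S1 bond order of 0.49 at the saddle and a C9-Cl2 bond order of 0.85. As for the two partners, the methanethiolate has given up electron density at the transition state, and the substrate has taken up electron density at the transition state.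

The carbon-sulfur bond of the product appears as C9-S1 at 1.75 Å at the path's end, against C9-S1 at 2.22 Å at the transition state. The forecast of 2.15 Å for C9-S1 ended up 0.07 Å too short. The carbon-chlorine bond appears as C9-Cl2 at 1.71 Å in the path's first minimum, against C9-Cl2 at 1.83 Å in the transition structure. The guess of 2.05 Å for C9-Cl2 ended up 0.22 Å too long. The potential imitates ωB97M-V with def2-TZVPD. A correction fitted to DFT on steps of this kind lowered the energy of the saddle point by three tenths of a kcal/mol.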